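`C/[CH:6]=[CH:1]\C.[H]/N=[C:8](/C)[NH2:9]`

To the forecaster, the drawn change looked like a four-centre addition of a sigma bond across a double bond. As drawn, C8-C1 forms, N9-C6 forms and C8-N9 breaks, and the reacting atoms make a ring of four atoms at the transition state. The forecaster reasoned that a four-centre exchange of this kind has no favourable orbital topology. It reasoned that the only relief should come from the lone pair on the amino nitrogen, which could reach toward the alkene carbon while the old bond to the amidine carbon was still partly there. The forecaster argued that the amidine carbon would forfeit the stabilisation by its amino group at the transition state. It thought that the two methyl groups of the alkene would hamper the approach at both carbons and would offer no polarisation to help. The forecaster concluded that the barrier should lie in the range of forbidden four-centre group transfers, beyond what heat alone could supply.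

For the geometry, the forecaster pictured the breaking bond as stretched but not severed. It expected the forming bond to nitrogen to be the longer of the two, since the nitrogen would leave a carbon with partial double-bond character and would arrive at an alkene carbon that was thought to be still largely planar. The forecaster judged that the overall energy change would be small, with the new carbon-carbon bond and the retained bond to nitrogen expected to pay for the lost pi bond. It inferred that the transition state should be central.

The names of the two molecules come next: partner A is `[H]/N=[C:8](/C)[NH2:9]`, which bears C8 and N9, and partner B is `C/[CH:6]=[CH:1]\C`, which bears C1 and C6. The geometry of the four-membered array is the natural place to begin. The optimised saddle point has N9-C6 at 1.84 Å at the transition state, against N9-C6 at 1.46 Å at the product end of the path. The blind forecast of 2.05 Å for N9-C6 at the transition state came out 0.21 Å too long. The bond that has to give way is C8-N9. The path starts with C8-N9 at 1.39 Å at the reactant end of the path, and the saddle point is reached with C8-N9 at 1.55 Å at the transition state. For this distance, the forecast of 1.95 Å for C8-N9 came out 0.40 Å too long. The remaining contact of the ring appears as C8-C1 at 2.00 Å.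

Lengths say where the atoms are; how much bonding has been exchanged is a separate question, and it needs a convention: charges are IAO charges and bond orders are Wiberg bond orders in the IAO basis, at B3LYP-D3(BJ)/def2-SVP. On that scale, C8-C1 has made 46% of its change in bond order at the transition state, and N9-C6 has made 54% of its change in bond order. For the breaking bond, C8-N9 has made 28% of its change in bond order. The alkene bond keeps a bond order of 1.21 for C6-C1. In the sequence of events, along the path N9-C6 changes before C8-N9, and along the path C8-N9 lags behind C8-C1. The three forming and breaking bonds have made 43% of their change in bond order on average at the transition state. As to the place of the saddle point on the path, the blind forecast that the transition state would be central holds: the transition state is central.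

What remains is the height of the climb, and here too a convention is fixed beforehand: the level is ωB97M-V/def2-TZVP//B3LYP-D3(BJ)/def2-SVP in the gas phase and the energies are given in electronic energy, unless something else is named; a barrier is counted from the separated molecules. A split of the climb into the cost of bending each molecule and the contact between them is available: the 30.1 kcal/mol of electronic energy to distort partner A, the 19.0 kcal/mol of electronic energy to distort partner B and the electronic interaction energy of 9.1 kcal/mol between them add up to the barrier of 58.2 kcal/mol in electronic energy above the separated molecules at B3LYP-D3(BJ)/def2-SVP in the gas phase. Between the two molecules, the electronic distortion energy of partner B at B3LYP-D3(BJ)/def2-SVP in the gas phase, 19.0 kcal/mol, is smaller than that of partner A, 30.1 kcal/mol. The single-point energy on the same geometry yields a 61.8 kcal/mol barrier in electronic energy above the separated molecules at ωB97M-V/def2-TZVP//B3LYP-D3(BJ)/def2-SVP in the gas phase. The blind forecast of 58.0 kcal/mol for the barrier in electronic energy above the separated molecules at ωB97M-V/def2-TZVP//B3LYP-D3(BJ)/def2-SVP in the gas phase came out 3.8 kcal/mol too low.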